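Take the two alkenes as drawn, `FC(F)(F)C(F)(F)[CH:9]=[CH2:2]` and `C[CH:9]=[CH2:2]`. What sits on the reacting atoms? C2 is a bare methylene end in both. C9 carries one hydrogen and one group, pentafluoroethyl in the first alkene and methyl in the second. That group stands directly on an atom that takes up a new bond, and it is the one thing you change. The partner is the same in both cases, the peroxy acid `N#Cc1cccc([C:3](=[O:5])[O:6][OH:10])c1`, with its cyano group out on the ring. Here is the first member in full: `FC(F)(F)C(F)(F)[CH:9]=[CH2:2].N#Cc1cccc([C:3](=[O:5])[O:6][OH:10])c1>>FC(F)(F)C(F)(F)[C@H:9]1[CH2:2][O:10]1.N#Cc1cccc([C:3]([OH:5])=[O:6])c1`. Which bonds must change? C2-O10 and C9-O10 form, O10-O6 and O10-H10 break, and H10-O5 forms. You can also read off that C2-C9 and C3-O5 drop to single bonds and that C3-O6 rises to a double bond.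

Now reason from the structures alone. One would expect the alkene to act as the nucleophile and the peroxy acid as the electrophile. The forecaster reasoned that a group pulling electron density from the double bond would raise the barrier. It thought the methyl group would enrich the double bond slightly. The forecaster argued that the pentafluoroethyl group would withdraw electron density strongly and leave a poorer donor. The forecaster expected the methyl member to have the lower barrier, and it guessed a definite gap between the two.

Unless something else is named, an energy here is an electronic energy at ωB97M-V/def2-TZVP on geometries from B3LYP-D3(BJ)/def2-SVP in the gas phase and a barrier is counted from the separated molecules. The blind forecast that the methyl member would have the lower barrier holds: the barrier in electronic energy above the separated molecules at ωB97M-V/def2-TZVP//B3LYP-D3(BJ)/def2-SVP in the gas phase for the pentafluoroethyl member, 27.8 kcal/mol, is higher than that for the methyl member, 20.9 kcal/mol. As for the size of the gap, the blind forecast of 4.0 kcal/mol for the gap by which the methyl member would lie below the other, both barriers taken in electronic energy above the separated molecules at ωB97M-V/def2-TZVP//B3LYP-D3(BJ)/def2-SVP in the gas phase, came out 2.9 kcal/mol too small. What does the change on C9 do to the barrier? In the calculation, the barrier in electronic energy above the separated molecules at ωB97M-V/def2-TZVP//B3LYP-D3(BJ)/def2-SVP in the gas phase of the methyl member lies 6.9 kcal/mol below that of the pentafluoroethyl member.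

Now open up each transition state. By bond order is meant the Wiberg bond order in the IAO basis, at B3LYP-D3(BJ)/def2-SVP. Which bond comes up now? Take C9-O10, the bond to the carbon that carries the group: the share of its change in bond order that C9-O10 has made at the transition state of the methyl member, 30%, is smaller than that at the transition state of the pentafluoroethyl member, 37%. How does it stand beside its partner at the methylene end? C2-O10 and C9-O10 are about equally far along at the transition state of the pentafluoroethyl member, and C2-O10 and C9-O10 are about equally far along at the transition state of the methyl member. What about the other bonds around the transferred oxygen? The two members are about the same in the share of its change in bond order that C2-O10 has made, the share of its change in bond order that H10-O5 has made and the share of its change in bond order that O10-O6 has made, all at the transition state. That leaves the bond from O10 to its hydrogen, where the share of its change in bond order that O10-H10 has made at the transition state of the methyl member, 9%, is smaller than that at the transition state of the pentafluoroethyl member, 17%. You can set it beside the peroxide bond in each member: at the transition state of the pentafluoroethyl member, O10-H10 is less advanced than O10-O6, and at the transition state of the methyl member, O10-O6 is further along than O10-H10.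

How far has everything come on average? The several forming and breaking bonds have made 32% of their change in bond order on average at the transition state of the pentafluoroethyl member, and the several forming and breaking bonds have made 27% of their change in bond order on average at the transition state of the methyl member. How evenly do the bonds change? The pentafluoroethyl member shows a synchronicity of 0.77 at the transition state of the pentafluoroethyl member, and the methyl member shows a synchronicity of 0.72 at the transition state of the methyl member. Where on the path do you stand? The transition state is early in both members. And where does the step end? The reaction energy in electronic energy between the separate, relaxed molecules of the two sides at ωB97M-V/def2-TZVP//B3LYP-D3(BJ)/def2-SVP in the gas phase for the methyl member, -51.4 kcal/mol, is lower than that for the pentafluoroethyl member, -49.1 kcal/mol. Last, look at the pair of barriers once again: the barrier in electronic energy above the separated molecules at B3LYP-D3(BJ)/def2-SVP in the gas phase for the pentafluoroethyl member, 15.7 kcal/mol, is higher than that for the methyl member, 10.7 kcal/mol.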